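Which groups sit on or next to the reacting atoms? The reaction as drawn is `C[C@@]1(S(C)(=O)=O)C[C@@H:8]2[N:1]=[N:9][C@@:5]1(C)[N:3]=[N:2]2>>C[C@@]1(S(C)(=O)=O)C[CH:8]=[N:1][N:9]=[C:5]1C.[N:2]#[N:3]`. C5 is a bridgehead carbon that bears a methyl group, and its neighbours are N3, N9 and a quaternary carbon. That quaternary carbon carries another methyl group and a methylsulfonyl group. C8, the other bridgehead, bears one hydrogen, and its neighbours are N1, N2 and a methylene group. The methylene group links C8 to the quaternary carbon. The four nitrogens N1, N2, N3 and N9 carry no substituent.

What is the reactant? Its skeleton is a bicycle, `C[C@@]1(S(C)(=O)=O)C[C@H:8]2[N:2]=[N:3][C@:5]1(C)[N:9]=[N:1]2`, in which three bridges of two atoms each join C5 to C8. One bridge is N3 and N2, with a double bond between them. A second is N9 and N1, also joined by a double bond. The third is the quaternary carbon and the methylene group. Any two of these bridges, with C5 and C8, make a six-membered ring.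

What kind of step is this?

As drawn, from left to right, this step is a retro-Diels-Alder loss of dinitrogen from the bicyclic adduct of an azine and an alkene.

Which bonds break? C5-N3 breaks and N2-C8 breaks, in the same step. These two bonds tie the nitrogen bridge of N3 and N2 to the bridgeheads. The drawing joins no pair of atoms that was apart in the reactant.

What becomes of N3 and N2? They leave as `[N:2]#[N:3]`. The N3-N2 bond, drawn double in the reactant, is the triple bond of dinitrogen in the product.

What becomes of the remainder? It is `C[C:5]1=[N:9][N:1]=[CH:8]C[C@@]1(C)S(C)(=O)=O`, a six-membered ring of C5, N9, N1, C8, the methylene group and the quaternary carbon. C5-N9 rises to a double bond. C8-N1 rises to a double bond. N1-N9 drops to a single bond. N1 and N9 stay joined, and the ring now runs through two carbon-nitrogen double bonds linked by that single bond.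

Where do the groups end up? C5 keeps its methyl group and C8 keeps its hydrogen, and each of these two carbons is now doubly bonded to a nitrogen. The quaternary carbon keeps its methyl group and its methylsulfonyl group, and it stays bonded to C5. The methylene group stays bonded to C8.

Counted from the minimum at the reactant end of the path, the energies are electronic, at B3LYP-D3(BJ)/def2-SVP in the gas phase; how far a bond has come is measured by the share made of its change in Wiberg bond order from end to end of the path. The step has a barrier of 7.3 kcal/mol and a reaction energy of -38.3 kcal/mol. The saddle point has C5-N3 at 1.84 Å (bond order 0.54) and N2-C8 at 1.76 Å (bond order 0.61).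

At the saddle point the two breaking bonds have come 39% of their way on the mean; its class, 376 steps computed alike, has a median of 39%, with eight of ten from 36% to 42%: this step lies inside that span. Of these steps the half with a reaction energy of -35.3 kcal/mol or under has its saddle points at a median of 38%, the other half at 39%: within a point of each other: in this class the two halves do not part; this step is of the more downhill half. Its class beside two others computed alike, in the order of their median reaction energies; each gives that median and the median of how far the bonds have come at the saddle points: this step's own class, 376 steps: -35.3 kcal/mol, 39%; 379 steps of the kind a [2+2] cycloaddition of a ketene with a carbonyl compound to a beta-lactone: -30.4 kcal/mol, 34%; 133 steps of the kind an uncatalysed transfer of two hydrogens from an alcohol to a carbonyl group: +6.0 kcal/mol, 51%. On a next step of this step's class allow for 3 points to either side of the class's median: eight of ten or more of its steps lie within that.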